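`CC[n:7]1[n:9][c:2](C2CCCC2)[o:6][c:1]1=O`

An ethyl group sits on N7, a cyclopentyl group on C2 and a carbonyl oxygen on C1, in the step drawn as `CC[n:7]1[n:9][c:2](C2CCCC2)[o:6][c:1]1=O>>CC[N-:7][N+:9]#[C:2]C1CCCC1.O=[C:1]=[O:6]`.

As drawn, from left to right, this step is a loss of carbon dioxide from a 1,3,4-oxadiazol-2(3H)-one to a nitrile imine.

What does the reactant look like between those groups? It is `CC[n:7]1[n:9][c:2](C2CCCC2)[o:6][c:1]1=O`, a five-membered ring that runs N7, N9, C2, O6, C1 and back to N7. N9 and O6 carry no substituent of their own. C1 stands between N7 and O6, and C2 stands between N9 and O6. The reactant carries no formal charge.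

Which bonds are gone on the product side? C2-O6 breaks and N7-C1 breaks, and the ring is cut into two molecules.

Which bonds are new? No bond joins two atoms that were apart in the reactant. Between atoms already bonded, C2-N9 is drawn as a triple bond and C1-O6 as a double bond.

What are the two products? One is `O=[C:1]=[O:6]`, carbon dioxide, built from C1, O6 and the carbonyl oxygen. The other is `CC[N-:7][N+:9]#[C:2]C1CCCC1`, the nitrile imine, an open chain from N7 through N9 to C2, with a formal negative charge on N7 and a formal positive charge on N9.

By reaction energy is meant the difference between the separate, relaxed molecules of the two sides; one set of geometries, optimised at B3LYP-D3(BJ)/def2-SVP, serves both levels; electronic energies in the gas phase are used throughout.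

This step's reaction energy is 49.5 kcal/mol at B3LYP-D3(BJ)/def2-SVP and 42.1 kcal/mol at B3LYP-D3(BJ)/def2-TZVP, a shift of -7.4 kcal/mol.

Over 111 counted steps of this class, the median shift is -7.5 kcal/mol and eight of ten fall between -7.9 kcal/mol and -6.9 kcal/mol; this step is among those counted and lies inside that span.

As to a further step of the class, the reaction energy at B3LYP-D3(BJ)/def2-TZVP is estimated as the one at B3LYP-D3(BJ)/def2-SVP less 7.5 kcal/mol, usually to within 0.6 kcal/mol, as far as that span reaches from the median; such a margin covers the move from one level to the other and says nothing of the error left at the second.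

On this step: 49.5 kcal/mol less 7.5 kcal/mol gives 42.0 kcal/mol, against 42.1 kcal/mol at B3LYP-D3(BJ)/def2-TZVP, a gap of 0.1 kcal/mol, inside the margin.

How often such an estimate holds was counted on some computed cases of the class; for further cases it may hold less often.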